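Let me start with what our forecaster could see: two structures, and which bonds change. What it could not see was any number from the calculation, so it had no energy, no length and no bond order. You get the same view now. Here is the step as drawn: `CC(=O)[CH:5]=[N+:1]=[N-:7].Fc1c(F)c(F)c(C[C:9]#[CH:2])c(F)c1F>>CC(=O)[C@@H:5]1[N:1]=[N:7][CH:2]=[C:9]1Cc1c(F)c(F)c(F)c(F)c1F`

As drawn, from left to right, this step is a 1,3-dipolar cycloaddition of a diazo compound to an alkyne. Partner A is `CC(=O)[CH:5]=[N+:1]=[N-:7]`, which bears N1, C5 and N7, and partner B is `[CH:2]#[C:9]Cc1c(F)c(F)c(F)c(F)c1F`, which bears C2 and C9.

Read the labels with me. C5 is the diazo carbon and carries the acetyl group, N1 is the central nitrogen and N7 the terminal one. C9 is the inner alkyne carbon, bearing a methylene link to a pentafluorophenyl ring, and C2 is the terminal alkyne carbon. What must happen? C5-C9 and N7-C2 form, and a ring of five atoms closes: C5, N1, N7, C2, C9. C5-N1 drops to a single bond. In the drawn product, N1-N7 and C9-C2 are both double bonds.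

So what did the forecaster make of this? The forecaster reasoned that the acetyl group pulled electron density from the dipole, and it expected that pull to push the barrier up. It mistook C5 for the electron-poor end of the dipole, though in a diazo compound the carbon is the nucleophilic end, and it expected C5-C9 to be the more advanced of the two forming bonds. The forecaster judged that both forming bonds would still be long at the transition state, and it expected N7-C2 to be the longer one. The forecaster reasoned that closing the ring would release plenty of energy, and it expected an early transition state.

Now to the calculation, and to the geometry before anything else. You have a saddle point with a single imaginary frequency of 487i cm-1, and the path runs in one stage. How long is the carbon-carbon bond there? The optimised structure has C5-C9 measuring 2.32 Å at the transition state. The forecast of 2.20 Å for C5-C9 came out 0.12 Å too short, which counts as a hit. And the nitrogen-carbon bond? Here you read N7-C2 measuring 2.14 Å. The forecast of 2.42 Å for N7-C2 came out 0.28 Å too long. Once the ring has closed, the computed structure has C5-C9 measuring 1.50 Å at the product end of the path and N7-C2 measuring 1.42 Å.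

Turn now to bond orders, where the charges are IAO charges and the bond orders are of Wiberg's kind, in the IAO basis, at B3LYP-D3(BJ)/def2-SVP. How far have the forming bonds come? The saddle point carries C5-C9 with a bond order of 0.30 at the transition state and N7-C2 with a bond order of 0.33. C5-C9 stands at 30% of its change in bond order, and N7-C2 stands at 29% of its change in bond order. The saddle point also carries C5-N1 with a bond order of 1.25, C9-C2 with a bond order of 2.51 and N1-N7 with a bond order of 2.28. At the transition state, C5-C9 and N7-C2 are about equally far along. As for where the saddle point lies along the path, the blind forecast that the transition state would be early holds: the saddle point is early.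

That leaves the energies, and for these energies are given in electronic energy at ωB97M-V/def2-TZVP//B3LYP-D3(BJ)/def2-SVP in the gas phase and a barrier is counted from the separated molecules, unless something else is named. What does it cost to bring each partner into its saddle-point shape? Partner A needs 21.9 kcal/mol of electronic energy to distort partner A into its transition-state shape at B3LYP-D3(BJ)/def2-SVP in the gas phase. Partner B needs 14.1 kcal/mol of electronic energy to distort partner B into its transition-state shape at B3LYP-D3(BJ)/def2-SVP in the gas phase. Against these stands an electronic interaction energy of -23.6 kcal/mol between the two distorted partners at the transition state at B3LYP-D3(BJ)/def2-SVP in the gas phase. And the step as a whole? For that the calculation has a -50.9 kcal/mol reaction energy at ωB97M-V/def2-TZVP//B3LYP-D3(BJ)/def2-SVP in the gas phase, in electronic energy, between the separate, relaxed molecules of the two sides.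

So how high is the climb? One value on offer is a 12.3 kcal/mol barrier at B3LYP-D3(BJ)/def2-SVP in the gas phase, in electronic energy, above the separated molecules. Next to it stands an 18.0 kcal/mol barrier at ωB97M-V/def2-TZVP//B3LYP-D3(BJ)/def2-SVP in the gas phase, in electronic energy, above the separated molecules. The blind forecast of 20.0 kcal/mol for the barrier in electronic energy above the separated molecules at ωB97M-V/def2-TZVP//B3LYP-D3(BJ)/def2-SVP in the gas phase came out 2.0 kcal/mol too high, which counts as a hit.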